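`[Pd+:2]<-1([c:5]2ccc(O)c(/C=N/CCCCNC(=O)c3c(cccc3)O)c2)(<-[P:3](C)(C)C)(<-[P:4](C)(C)C)<-[CH2:6]=[CH:1]1C(=O)OC`

The methyl ester stays on C1. The aryl ring stays whole, with its hydroxy group and its imine. The imine nitrogen keeps its chain of methylene groups, and that chain ends in an amide with a phenol ring on its carbonyl carbon. P3 and P4 stay on Pd2, each with its methyl groups.

I write out the step. `[Pd+:2]<-1([c:5]2ccc(O)c(/C=N/CCCCNC(=O)c3c(cccc3)O)c2)(<-[P:3](C)(C)C)(<-[P:4](C)(C)C)<-[CH2:6]=[CH:1]1C(=O)OC>>[Pd+:2]<-1(<-[P:4](C)(C)C)([C@H:1]([CH2:6][c:5]12ccc(c(c2)/C=N/CCCCNC(c1ccccc1O)=O)O)C(=O)OC)<-[P:3](C)(C)C`

Structures and energies are those of OrbMol v2, which is a neural network potential. I read the left side first. C5 belongs to the aryl ring and sits on Pd2. C1 and C6 form the alkene, held side-on. C6 is the bare end of that alkene, and C1 carries the ester. The change drawn is an insertion of an alkene into a bond between cationic palladium and an aryl carbon. At the start Pd2 bears two trimethylphosphine ligands. The whole holds one positive charge, with no counterion. In the drawing C5-C6 forms while Pd2-C6 breaks and Pd2-C5 loosens. On the right side C1 carries the ester, a hydrogen, C6 and Pd2, and the drawing gives it a fixed configuration. C6 has become a methylene group.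

Which groups stand opposite each other on the metal? At the start C5 stands across Pd2 from P3, at the end C1 from P4, and no rearranged form was computed. Does the alkene need a turn before it can insert? The alkene starts near the plane of the other ligands, so no turn from an upright form is in the barrier. What becomes of C5 on the right side? At the end C5 still fills a site on Pd2, and the drawing gives this looser hold as an arrow.

I follow the new bond first. In the first minimum C5-C6 is 2.67 Å, at the transition state 2.09 Å, in the second minimum 1.52 Å. C1-C6 is 1.35 Å in the first minimum, 1.41 Å at the saddle point and 1.52 Å in the second minimum. I check the metal next. Pd2-C5 goes from 2.05 Å in the first minimum to 2.11 Å at the saddle. Pd2-C6 runs from 2.46 Å in the first minimum to 2.39 Å at the saddle point and to 2.70 Å in the second minimum. At the saddle point Pd2-C1 is 2.17 Å, in the second minimum 2.07 Å. I look at the phosphorus atoms too. Pd2-P3 is 2.41 Å in the first minimum, 2.34 Å in the transition structure and 2.26 Å in the second minimum. In the first minimum Pd2-P4 is 2.28 Å, at the transition state 2.32 Å, in the second minimum 2.42 Å.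

OrbMol v2 imitates ωB97M-V/def2-TZVPD, and a small network taught at that level on like steps corrected its electronic energies. Now I turn to the energies. Barriers are counted from the starting form, in gas-phase electronic energy. The path takes a climb of 4.2 kcal/mol to the saddle point. The barrier rests on one starting conformer. Counted from the start, the final form is 24.0 kcal/mol lower. From there this step has a barrier of 28.2 kcal/mol for the way back.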